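`C[CH2:8][O:2]/[CH:1]=[N:5]/N`

Let us start with the ring of four atoms at the saddle point, C8, O2, C1 and N5, and write the step beside it on the board: `C[CH2:8][O:2]/[CH:1]=[N:5]/N>>C[CH2:8][N:5](N)[CH:1]=[O:2]`.

We read the left side. The methylene carbon C8 of the ethyl group is bonded to O2, O2 is bonded to C1, and C1 carries a double bond to N5, which also bears the amino group. On the right side, the ethyl group stands on N5, and C1 carries a double bond to O2. So C8-N5 forms and C8-O2 breaks, while C1-O2 rises to a double bond and C1-N5 drops to a single bond.

The saddle point and the minima on both sides were optimised at B3LYP-D3(BJ)/def2-SVP. Every other level here is a single point on those structures. How high is the barrier for this shift of the ethyl group? And how far apart do the numbers lie from one level to the next?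

Unless something else is named, an energy here is an electronic energy at B3LYP-D3(BJ)/def2-SVP in the gas phase, and a barrier is counted from the minimum at the reactant end of the path.

Taking the ethyl group from O2 to N5 costs a 55.0 kcal/mol barrier in electronic energy above the minimum at the reactant end of the path at B3LYP-D3(BJ)/def2-SVP in the gas phase.

Next we take B3LYP/def2-SVP, which carries no dispersion term. That single point returns a 56.0 kcal/mol barrier in electronic energy above the minimum at the reactant end of the path at B3LYP/def2-SVP//B3LYP-D3(BJ)/def2-SVP in the gas phase.

Then comes M06-2X/def2-TZVP, with another functional and another basis set. This single point gives a 63.0 kcal/mol barrier in electronic energy above the minimum at the reactant end of the path at M06-2X/def2-TZVP//B3LYP-D3(BJ)/def2-SVP in the gas phase.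

Now the two ends of the path, in the same order of levels. For the whole change from `CCO/C=N/N` to `CCN(N)C=O`, we have a reaction energy of -17.7 kcal/mol in electronic energy between the minima at the two ends of the path at B3LYP-D3(BJ)/def2-SVP in the gas phase. Our next single point has a reaction energy of -16.9 kcal/mol in electronic energy between the minima at the two ends of the path at B3LYP/def2-SVP//B3LYP-D3(BJ)/def2-SVP in the gas phase. The last one comes to a reaction energy of -15.2 kcal/mol in electronic energy between the minima at the two ends of the path at M06-2X/def2-TZVP//B3LYP-D3(BJ)/def2-SVP in the gas phase.

What separates the barriers, counted against the level of the optimisation? We take the dispersion term by itself. At B3LYP-D3(BJ)/def2-SVP, in electronic energy, the D3(BJ) dispersion term moves the barrier, counted from the minimum at the reactant end of the path, by 1.0 kcal/mol, which counts as about the same. One level remains on the board, the one with the other basis set. Going from B3LYP-D3(BJ)/def2-SVP to M06-2X/def2-TZVP//B3LYP-D3(BJ)/def2-SVP, in electronic energy in the gas phase, raises the barrier, counted from the minimum at the reactant end of the path, by 8.0 kcal/mol.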